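The step `COC(=O)C[C:6]#[N+:3][CH-:4]/[CH:7]=[N:2]/C>>COC(=O)C[c:6]1[n:2](C)[cH:7][cH:4][n:3]1` places a methylene group bearing the methyl ester on C6 and a methyl group on N2. These two atoms are the ones that the new bond joins. As drawn, C6 is joined to N3 by a triple bond, and N3 has the formal positive charge. N3 is bonded to C4, which holds one hydrogen and the formal negative charge. C4 is bonded to C7, and C7 holds one hydrogen and a double bond to N2. The step drawn here, read from left to right, is a ring closure of a C-imidoyl nitrile ylide to an imidazole. One new bond, C6-N2, closes the chain on itself, and the atoms C6, N3, C4, C7 and N2 make up the five-membered ring of the product.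

The saddle point of this step and the minima on both sides were optimised at B3LYP-D3(BJ)/def2-SVP in the gas phase, and each other level is a single point on those geometries. How high is the barrier at each level? What reaction energy belongs to each level? How far does each single-point barrier lie from the barrier at the level of the geometry?

To begin with the convention, unless something else is named, an energy here is an electronic energy at B3LYP-D3(BJ)/def2-SVP in the gas phase and a barrier is counted from the reactant at its lowest located minimum. The path to the new C6-N2 bond passes a saddle point, with a 1.1 kcal/mol barrier at B3LYP-D3(BJ)/def2-SVP in the gas phase, in electronic energy, above the reactant at its lowest located minimum. The first single point on these geometries brings a 1.1 kcal/mol barrier at M06-2X/6-31G(d)//B3LYP-D3(BJ)/def2-SVP in the gas phase, in electronic energy, above the reactant at its lowest located minimum. The next single point yields a 1.1 kcal/mol barrier at PBE0-D3(BJ)/def2-SVP//B3LYP-D3(BJ)/def2-SVP in the gas phase, in electronic energy, above the reactant at its lowest located minimum. A pair of single points then keeps one functional across two basis sets. The first of the pair yields a 1.3 kcal/mol barrier at ωB97X-D/6-311+G(d,p)//B3LYP-D3(BJ)/def2-SVP in the gas phase, in electronic energy, above the reactant at its lowest located minimum. The second of the pair yields a 1.7 kcal/mol barrier at ωB97X-D/def2-TZVP//B3LYP-D3(BJ)/def2-SVP in the gas phase, in electronic energy, above the reactant at its lowest located minimum.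

Now the reaction energy, from the open chain to the imidazole ring. The level of the geometry assigns this step a -61.3 kcal/mol reaction energy at B3LYP-D3(BJ)/def2-SVP in the gas phase, in electronic energy, between the reactant and the product, each at its lowest located minimum. The single points, in the same order, start with a -69.1 kcal/mol reaction energy at M06-2X/6-31G(d)//B3LYP-D3(BJ)/def2-SVP in the gas phase, in electronic energy, between the reactant and the product, each at its lowest located minimum. Next comes a -69.1 kcal/mol reaction energy at PBE0-D3(BJ)/def2-SVP//B3LYP-D3(BJ)/def2-SVP in the gas phase, in electronic energy, between the reactant and the product, each at its lowest located minimum. The pair then supplies a -67.7 kcal/mol reaction energy at ωB97X-D/6-311+G(d,p)//B3LYP-D3(BJ)/def2-SVP in the gas phase, in electronic energy, between the reactant and the product, each at its lowest located minimum. Its second member supplies a -67.3 kcal/mol reaction energy at ωB97X-D/def2-TZVP//B3LYP-D3(BJ)/def2-SVP in the gas phase, in electronic energy, between the reactant and the product, each at its lowest located minimum.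

Each single-point barrier can now be set beside the barrier at the level of the geometry, again in the same order. Set against B3LYP-D3(BJ)/def2-SVP, M06-2X/6-31G(d)//B3LYP-D3(BJ)/def2-SVP moves the barrier, counted from the reactant at its lowest located minimum, by 0.0 kcal/mol: the two values count as about the same; both barriers are in electronic energy in the gas phase. For the next single point, set against B3LYP-D3(BJ)/def2-SVP, PBE0-D3(BJ)/def2-SVP//B3LYP-D3(BJ)/def2-SVP moves the barrier, counted from the reactant at its lowest located minimum, by 0.0 kcal/mol: the two values count as about the same; both barriers are in electronic energy in the gas phase. Within the pair, set against B3LYP-D3(BJ)/def2-SVP, ωB97X-D/6-311+G(d,p)//B3LYP-D3(BJ)/def2-SVP moves the barrier, counted from the reactant at its lowest located minimum, by 0.2 kcal/mol: the two values count as about the same; both barriers are in electronic energy in the gas phase. For its second member, set against B3LYP-D3(BJ)/def2-SVP, ωB97X-D/def2-TZVP//B3LYP-D3(BJ)/def2-SVP moves the barrier, counted from the reactant at its lowest located minimum, by 0.6 kcal/mol: the two values count as about the same; both barriers are in electronic energy in the gas phase.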